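Start with what the drawing of `C[C-:8]=[N+:7]=[C:4](N)[C:2](C)(C)[CH3:3]` shows. C8 carries a methyl group and a formal negative charge, and it is double-bonded to N7, which carries the formal positive charge. N7 is in turn double-bonded to C4. C4 holds an amino group and the quaternary carbon C2, and C2 bears three methyl groups, one of them C3.

In the product `C[C:8](=[N:7][C:4](N)=[C:2](C)C)[CH3:3]` the charges are gone. The methyl carbon C3 now sits on C8, which ends up with two methyl groups and keeps its double bond to N7. C2 is left with two methyl groups. Read bond by bond: C3-C2 breaks, C3-C8 forms, C4-C2 rises to a double bond, and C4-N7 drops to a single bond. The chain C8, N7, C4, C2 stays intact throughout; only the methyl group changes its place, from one end of that chain to the other, all in the same step.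

A carbon-carbon single bond has to be given up so that a methyl group can travel. For a chemist who wants to use the computed number, two questions are open. How high is the barrier for this methyl shift? And how does the figure differ when the energy is evaluated by another method on the same set of optimised structures, the saddle point and the minima on both sides?

A word on conventions comes before any energy: the level is B3LYP-D3(BJ)/def2-SVP in the gas phase and the energies are given in electronic energy, unless something else is named; a barrier is counted from the minimum at the reactant end of the path.

For the climb to the saddle point of the methyl transfer, on the geometries optimised at B3LYP-D3(BJ)/def2-SVP, the saddle point's and those of the minima on both sides, the barrier in electronic energy above the minimum at the reactant end of the path in the gas phase comes to 55.0 kcal/mol at B3LYP-D3(BJ)/def2-SVP, 56.7 kcal/mol at B3LYP/def2-SVP, 59.1 kcal/mol at M06-2X/def2-TZVP and 58.1 kcal/mol at ωB97M-V/def2-TZVP.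

Next comes the energy between the two ends, taken in the same sequence. The geometry's own level yields a -29.4 kcal/mol reaction energy in electronic energy between the minima at the two ends of the path at B3LYP-D3(BJ)/def2-SVP in the gas phase. With the dispersion term left out, the result is a -29.2 kcal/mol reaction energy in electronic energy between the minima at the two ends of the path at B3LYP/def2-SVP//B3LYP-D3(BJ)/def2-SVP in the gas phase. The third method in the series returns a -31.4 kcal/mol reaction energy in electronic energy between the minima at the two ends of the path at M06-2X/def2-TZVP//B3LYP-D3(BJ)/def2-SVP in the gas phase. The fourth returns a -31.5 kcal/mol reaction energy in electronic energy between the minima at the two ends of the path at ωB97M-V/def2-TZVP//B3LYP-D3(BJ)/def2-SVP in the gas phase.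

What remains is how each barrier stands against that of the geometry's own level. In electronic energy in the gas phase, the change from B3LYP-D3(BJ)/def2-SVP to B3LYP/def2-SVP//B3LYP-D3(BJ)/def2-SVP raises the barrier, counted from the minimum at the reactant end of the path, by 1.7 kcal/mol. For the next one, in electronic energy in the gas phase, the change from B3LYP-D3(BJ)/def2-SVP to M06-2X/def2-TZVP//B3LYP-D3(BJ)/def2-SVP raises the barrier, counted from the minimum at the reactant end of the path, by 4.1 kcal/mol. Finally, in electronic energy in the gas phase, the change from B3LYP-D3(BJ)/def2-SVP to ωB97M-V/def2-TZVP//B3LYP-D3(BJ)/def2-SVP raises the barrier, counted from the minimum at the reactant end of the path, by 3.2 kcal/mol.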